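`Br[C:3]#[N+:2][O-:8].CC(C)(Br)[CH:5]=[O:9]`

Five atoms make up the ring in which the bonds of this step change: C3, N2 and O8 of one reactant, C5 and O9 of the other. The bromo member is drawn as `Br[C:3]#[N+:2][O-:8].CC(C)(Br)[CH:5]=[O:9]>>CC(C)(Br)[C@H:5]1[O:8][N:2]=[C:3](Br)[O:9]1`. Two bonds form, C3-O9 and O8-C5, and between them they close the ring of the product, `CC(C)(Br)[C@H:5]1[O:8][N:2]=[C:3](Br)[O:9]1`. O9-C5, the carbonyl bond of the aldehyde, drops to a single bond, and N2-C3, the triple bond of the nitrile oxide, drops to a double bond.

The hydrogen member starts from `[CH:3]#[N+:2][O-:8]` and the same aldehyde, `CC(C)(Br)[CH:5]=[O:9]`. The two reactions differ in one group, the one on C3: hydrogen in one member, bromine in the other. That group sits directly on a reacting atom, for C3 is one end of the new bond C3-O9. Two questions are open. What does a change on this atom do to the barrier? And does the balance between the two new bonds at the transition state shift, both at C3-O9 and at O8-C5, on the other side of the ring?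

Throughout, energies are given in electronic energy at ωB97M-V/def2-TZVP//B3LYP-D3(BJ)/def2-SVP in the gas phase and a barrier is counted from the separated molecules, unless something else is named. For the barrier itself, the calculation finds that going from the hydrogen member to the bromo member lowers the barrier in electronic energy above the separated molecules at ωB97M-V/def2-TZVP//B3LYP-D3(BJ)/def2-SVP in the gas phase by 4.1 kcal/mol, from 13.8 kcal/mol to 9.7 kcal/mol.

Now the two transition states, bond by bond. For what follows, bond orders are Wiberg bond orders in the IAO basis, at B3LYP-D3(BJ)/def2-SVP. The inquiry opens at C3-O9, the bond on the carbon that carries the varied group, and sets it beside O8-C5: at the transition state of the hydrogen member, C3-O9 and O8-C5 are about equally far along. With bromine on C3, at the transition state of the bromo member, O8-C5 and C3-O9 are about equally far along.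

Where on the path do these structures stand? In the calculation, the transition state is early in both members. And how do the two members compare in bond progress and in evenness? Here the two members are about the same in the mean share of their change in bond order that the two forming bonds have made, the share of its change in bond order that C3-O9 has made, the share of its change in bond order that O8-C5 has made and the synchronicity, all at the transition state.

The step ends in `CC(C)(Br)[C@H]1OC=NO1` for the hydrogen member and in the bromo product drawn above. Between these two end points, the reaction energy in electronic energy between the separate, relaxed molecules of the two sides at ωB97M-V/def2-TZVP//B3LYP-D3(BJ)/def2-SVP in the gas phase for the bromo member, -46.0 kcal/mol, is lower than that for the hydrogen member, -40.3 kcal/mol.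

In a second comparison of the two transition states, the barrier in electronic energy above the separated molecules at B3LYP-D3(BJ)/def2-SVP in the gas phase for the hydrogen member, 11.4 kcal/mol, is higher than that for the bromo member, 7.5 kcal/mol.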